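Student: How do these two molecules become one ring, and what happens to their bonds on the way?

Tutor: Let us begin at the reactant end, with each molecule exactly as drawn. On one side stands the azide `CS(=O)(=O)N=[N+]=[N-]`, on the other the alkene `C/C=C/OC`. With labels on the reacting atoms, the step is `CS(=O)(=O)[N:2]=[N+:1]=[N-:4].CO/[CH:8]=[CH:9]/C>>CO[C@H:8]1[N:4]=[N:1][N:2](S(C)(=O)=O)[C@@H:9]1C`. The step drawn here, read from left to right, is a 1,3-dipolar cycloaddition of an azide to an alkene.

Now read the structures atom by atom. The azide is a chain of three nitrogens: N2 carries the sulfonyl group, with its methyl group and two oxygens, N1 is the middle atom with a formal positive charge, and N4 is the free terminus with a formal negative charge. In the alkene, C8 carries the methoxy group, C9 carries the methyl group, and the two carbons share a double bond. On the right of the arrow these five atoms make up a five-membered ring, in the order C8, N4, N1, N2, C9. The sulfonyl group stays on N2, the methoxy group on C8 and the methyl group on C9. Comparing the two sides, two bonds form: N2-C9 and N4-C8. C9-C8 drops to a single bond, and so does N2-N1.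

Two measures carry the account from here: the lengths of the new bonds and their bond orders. The bond orders are of Wiberg's kind, in the IAO basis. The setting, unless another is named: electronic energy, B3LYP-D3(BJ)/def2-SVP, the gas phase, with a barrier measured from the complex of the two partners.

Follow the atom pairs N2 with C9 and N4 with C8 along the path. In the calculation, once 24% of the stretch of the path in which the bonds change lies behind, the electronic energy at B3LYP-D3(BJ)/def2-SVP in the gas phase has come to 20.6 kcal/mol above the complex of the two partners; N2-C9 measures 2.30 Å (bond order 0.17), N4-C8 measures 2.34 Å (0.19).

Where does the transition state lie? The transition state is reached at 40% of the stretch of the path in which the bonds change. The calculation arrives at a barrier that comes to 22.5 kcal/mol in electronic energy above the complex of the two partners at B3LYP-D3(BJ)/def2-SVP in the gas phase. Beside it stands a barrier that comes to 27.2 kcal/mol in electronic energy above the complex of the two partners at ωB97M-V/def2-TZVP//B3LYP-D3(BJ)/def2-SVP in the gas phase.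

How far have the bond changes come by then? Judged by how far the bond changes have come at the transition state, 35% on average (under 40% early, over 60% late), the transition state is early; the per cent of the stretch says where it lies on the way, which is another measure. Does one of the two new bonds, N4-C8 or N2-C9, stand further along at that point? N4-C8 and N2-C9 are about equally far along at the transition state.

And over the path as a whole, do N2-C9 and N4-C8 change together or one after the other? Along the path N4-C8 and N2-C9 change together. Along the path the bonds change in one stage.

Now take the same four atoms, N2, C9, N4 and C8, once more. As computed, once 98% of the stretch of the path in which the bonds change lies behind, the electronic energy at B3LYP-D3(BJ)/def2-SVP in the gas phase has come to 9.1 kcal/mol below the complex of the two partners; N2-C9 measures 1.56 Å (bond order 0.90), N4-C8 measures 1.58 Å (0.89). From the point at 98% of that stretch the energy has 8.7 kcal/mol yet to fall to the minimum at the product end of the path. The step as a whole has a reaction energy that comes to -17.8 kcal/mol in electronic energy between the minima at the two ends of the path at B3LYP-D3(BJ)/def2-SVP in the gas phase.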